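I start with the groups on the reacting atoms. The drawn step is `[CH3:5][O:2][CH3:4].NC[N:8]=[CH2:1]>>[O:2]=[CH2:5].NC[N:8]([CH3:1])[CH3:4]`. One partner is the ether `[CH3:5][O:2][CH3:4]`. Its oxygen O2 carries two methyl groups, C4 and C5. H5 is one of the three hydrogens on C5. The other partner is the imine `[CH2:1]=[N:8]CN`. Its nitrogen N8 is doubly bonded to the methylene end C1. On its other side N8 carries an aminomethyl group. That group has no bond on the list of changes.

Now I read the two products. The small one is `[CH2:5]=[O:2]`, and it holds C5 and O2 with a double bond between them. The other one is `[CH3:1][N:8]([CH3:4])CN`. There N8 has three carbon neighbours: C1, C4 and the carbon of the aminomethyl group.

So I can write the list. C1-H5 forms. N8-C4 forms. C5-H5 breaks. C4-O2 breaks. C5-O2 rises to a double bond. C1-N8 drops to a single bond. Two bonds form and two break. H5 goes from C5 to C1. The methyl group C4 goes from O2 to N8. I walk the reacting atoms: H5, C5, O2, C4, N8, C1, and back to H5. That makes a ring of six atoms in the transition state.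

I turn to the blind forecast now. The forecaster reasoned that an ether oxygen would be a poor leaving group toward carbon. It thought that a methyl group moving between two heteroatoms would need a costly flattened arrangement. The forecaster concluded that both halves of the exchange would demand a lot. The forecaster argued that H5 moving toward C1 would build negative charge on N8. It reasoned that this polarization would drive C4 off O2 and onto N8. The forecaster expected C1-H5 to form earlier and N8-C4 to form later. It pictured a path in two stages through a single saddle. The forecaster judged the trade of bonds to be close to even. It concluded that the transition state should sit in the middle of the path.

Now I go to the calculation. Energies are given in electronic energy at B3LYP-D3(BJ)/def2-SVP in the gas phase, unless something else is named, and a barrier is counted from the complex of the two partners. By bond order is meant the Wiberg bond order in the IAO basis. I take the four bonds that form or break, and I look near the reactant end of the stretch. In the calculation, at 1% of the stretch of the path in which the bonds change the electronic energy at B3LYP-D3(BJ)/def2-SVP in the gas phase is 45.6 kcal/mol above the complex of the two partners, with C1-H5 at 2.37 Å (bond order 0.02), N8-C4 at 2.27 Å (0.06), C5-H5 at 1.11 Å (0.93), C4-O2 at 1.69 Å (0.87).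

Where is the top of the climb? The transition state comes at 23% of the stretch of the path in which the bonds change. I read the same four bonds at that point. At 23% of the stretch of the path in which the bonds change the electronic energy at B3LYP-D3(BJ)/def2-SVP in the gas phase is 78.0 kcal/mol above the complex of the two partners, with C1-H5 at 2.32 Å (bond order 0.04), N8-C4 at 1.98 Å (0.47), C5-H5 at 1.13 Å (0.90), C4-O2 at 2.03 Å (0.43).

Now the height of the barrier. The calculation gives a barrier in electronic energy above the complex of the two partners at B3LYP-D3(BJ)/def2-SVP in the gas phase that comes to 78.0 kcal/mol. Beside it stands a barrier in electronic energy above the complex of the two partners at ωB97M-V/def2-TZVP//B3LYP-D3(BJ)/def2-SVP in the gas phase that comes to 83.3 kcal/mol. For the height, the blind forecast of 52.0 kcal/mol for the barrier in electronic energy above the complex of the two partners at B3LYP-D3(BJ)/def2-SVP in the gas phase lies 26.0 kcal/mol under the calculated value. The blind forecast that the transition state would be central does not hold: judged by how far the bond changes have come, the transition state is early.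

How do the bonds compare at the transition state? At the transition state, C1-H5 is less advanced than N8-C4, and at the transition state, C4-O2 is further along than C5-H5. C5-H5 and C1-H5 are about equally far along at the transition state.

Now the sequence along the path. The blind forecast that C1-H5 would change before N8-C4 along the path does not hold: along the path N8-C4 changes before C1-H5. I want each bond placed. N8-C4 reaches half of its change at 25% of the stretch of the path in which the bonds change, and C4-O2 reaches half of its change at 21% of that stretch. Next I take the two bonds at H5. C1-H5 reaches half of its change at 88% of that stretch, and C5-H5 reaches half of its change at 88% of that stretch. Along the path C5-H5 and C1-H5 change together. Along the path C5-H5 lags behind C4-O2.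

How many stages does the path run in? The blind forecast that the path would run in two stages holds: the path runs in two stages through a single transition state, with no minimum between them.

I look at the same four bonds one last time, near the far end of the stretch. On the computed path, at 99% of the stretch of the path in which the bonds change the electronic energy at B3LYP-D3(BJ)/def2-SVP in the gas phase is 7.9 kcal/mol above the complex of the two partners, with C1-H5 at 1.15 Å (bond order 0.84), N8-C4 at 1.44 Å (1.02), C5-H5 at 1.81 Å (0.10), C4-O2 at 2.74 Å (0.00). At 99% of that stretch the path is not yet at its end: the energy there lies 16.5 kcal/mol above the minimum at the product end of the path. The step has a reaction energy of -8.6 kcal/mol in electronic energy between the minima at the two ends of the path at B3LYP-D3(BJ)/def2-SVP in the gas phase. At this level and between these minima, the step runs further downhill than the nearly even trade of bonds that the forecaster expected.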